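In a case like this one, what the forecaster had in hand is worth stating exactly. It saw the structures, the bonds that change, the level of theory, the medium and the question asked; it saw no energy, no distance and no bond order from the calculation.

The step as drawn is `COC(=O)[C:2]1=[CH:3][C@@H:6]2C[C@](C)(Cl)[C@H:1]1[O:8][C:9]2=O>>COC(=O)[C:2]1=[CH:1][C@@](C)(Cl)C[CH:6]=[CH:3]1.O=[C:9]=[O:8]`. The step drawn here, read from left to right, is a retro-Diels-Alder loss of carbon dioxide from the bicyclic adduct of a 2-pyrone and an alkene.

The reactant holds a six-membered carbon ring, and a lactone bridge spans that ring. The bridge runs from C1 through O8 and C9 to C6. C9 also bears the carbonyl oxygen, C2 bears the methyl ester group, and C2 and C3 share the ring double bond. The ring carbon bearing methyl and chlorine lies next to C1. Two bonds break, C6-C9 and C1-O8, and carbon dioxide leaves. C3-C2 drops to a single bond, while C6-C3 and C2-C1 each rise to a double bond. O8-C9 rises to a double bond in the departing carbon dioxide.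

From these structures the forecaster reasoned that loss of carbon dioxide from a bridged lactone would be a demanding thermal process. It reasoned that two bonds would have to break in a single event. The forecaster thought the ring carbon bearing methyl and chlorine would stay saturated and would give the step no extra pull. The ester on C2 should help the developing diene slightly, and the chlorine should weaken the nearby carbon-oxygen bond slightly. The forecaster inferred a figure for the barrier from these points.

The forecaster judged C1-O8 to be the weaker and more polarizable of the two breaking bonds. The lactone oxygen could carry partial negative charge as the carbon dioxide fragment began to straighten, and C1-O8 should therefore stretch further in relative terms. C6-C9 was thought to end up the longer of the two distances. The forecaster concluded that both bonds would be partly broken at the saddle point. It reasoned that a moderately favourable reaction and these partly broken bonds would place the transition state centrally along the path.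

The energies come next. Unless something else is named, an energy here is an electronic energy at ωB97M-V/def2-TZVP on geometries from B3LYP-D3(BJ)/def2-SVP in the gas phase, and a barrier is counted from the reactant at its lowest located minimum. For the two sides as a whole the calculation yields a -2.6 kcal/mol reaction energy in electronic energy between the separate, relaxed molecules of the two sides at ωB97M-V/def2-TZVP//B3LYP-D3(BJ)/def2-SVP in the gas phase. The climb to the saddle point comes out as a barrier in electronic energy above the reactant at its lowest located minimum at ωB97M-V/def2-TZVP//B3LYP-D3(BJ)/def2-SVP in the gas phase that comes to 39.4 kcal/mol. The blind forecast of 31.0 kcal/mol for the barrier in electronic energy above the reactant at its lowest located minimum at ωB97M-V/def2-TZVP//B3LYP-D3(BJ)/def2-SVP in the gas phase was 8.4 kcal/mol too low.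

The geometry of that saddle point is the next question, and its structure carries a single imaginary frequency of 502i cm-1. Take the carbon-carbon bond of the bridge: the path starts with C6-C9 measuring 1.53 Å at the reactant end of the path and arrives at C6-C9 measuring 1.80 Å at the transition state. The forecast of 2.25 Å for C6-C9 was 0.45 Å too long. The carbon-oxygen bond of the bridge begins with C1-O8 measuring 1.45 Å at the reactant end of the path and arrives at C1-O8 measuring 2.17 Å at the transition state. The forecast of 2.10 Å for C1-O8 was 0.07 Å too short, which counts as a hit. What moves in the saddle point's motion? Of the stretching of the two breaking bonds in the imaginary mode, C6-C9 makes up 68%.

The next question concerns bonding. Bond orders are Wiberg bond orders in the IAO basis and charges are IAO charges, at B3LYP-D3(BJ)/def2-SVP. The bond order of C6-C9 at the transition state, 0.57, is larger than that of C1-O8, 0.27. Within the carbon ring the same structure has a bond order of 1.29 for C6-C3 at the transition state, a bond order of 1.38 for C2-C1 and a bond order of 1.39 for C3-C2. The carbon dioxide unit in the making has a bond order of 1.50 for O8-C9.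

C6-C9 has covered 39% of the way to its product bond order, and C1-O8 has covered 70% of the way to its product bond order. Along the path C1-O8 changes before C6-C9, and along the path the bonds change in one stage. The two breaking bonds have made 54% of their change in bond order on average at the transition state. On the place of the saddle point along the path, the blind forecast that the transition state would be central holds: the saddle point is central.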